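What can be trusted before any calculation? Only the drawing. In `CC[CH:7]=[C:2]=O` an ethyl group sits on C7, and C7 is doubly bonded to C2, which also carries a doubly bonded oxygen. In `CC(C)[CH:6]=[O:1]` an isopropyl group sits on C6, and C6 is doubly bonded to O1. The product `CC[C@H:7]1[C:2](=O)[O:1][C@@H:6]1C(C)C` holds a four-membered ring. The ethyl group stays on C7 and the isopropyl group stays on C6. Two bonds form, C7-C6 and C2-O1. C7-C2 drops to a single bond, and so does C6-O1.

What should the climb cost? The forecaster reasoned that the aldehyde oxygen was only a weak nucleophile. It expected the price of the forming ring to be paid already at the transition state. It reasoned that the ethyl and isopropyl groups would make the approach harder. And what should the step release? The forecaster argued that trading two pi bonds for two sigma bonds should give energy back. It reasoned that the ring and the lost cumulated system would take back part of that gain, but it was mistaken about the cumulated system, since turning a ketene into an ester adds to the gain. It expected the alkyl groups to add a further penalty in the ring.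

Before any figure can mean anything, a convention is needed: energies are given in electronic energy at ωB97M-V/def2-TZVP//B3LYP-D3(BJ)/def2-SVP in the gas phase, unless something else is named, and a barrier is counted from the separated molecules. How high, then, is the saddle point? The calculation arrives at a barrier in electronic energy above the separated molecules at ωB97M-V/def2-TZVP//B3LYP-D3(BJ)/def2-SVP in the gas phase that comes to 22.6 kcal/mol. The blind forecast of 33.0 kcal/mol for the barrier in electronic energy above the separated molecules at ωB97M-V/def2-TZVP//B3LYP-D3(BJ)/def2-SVP in the gas phase was 10.4 kcal/mol too high. The other end of the path needs its own figure, and here the computed step has a reaction energy in electronic energy between the separate, relaxed molecules of the two sides at ωB97M-V/def2-TZVP//B3LYP-D3(BJ)/def2-SVP in the gas phase that comes to -35.7 kcal/mol. As to that end of the path, the blind forecast of -21.0 kcal/mol for the reaction energy in electronic energy between the separate, relaxed molecules of the two sides at ωB97M-V/def2-TZVP//B3LYP-D3(BJ)/def2-SVP in the gas phase was 14.7 kcal/mol too high.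

The next thing to ask is where the count of the barrier starts. The separated molecules are one zero. The complex is another, and from it the climb comes out as a barrier in electronic energy above the complex of the two partners at ωB97M-V/def2-TZVP//B3LYP-D3(BJ)/def2-SVP in the gas phase that comes to 25.8 kcal/mol. The gap between the two zeros can be asked for at the geometry's own level as well. Counted from the complex of the two partners the barrier in electronic energy at B3LYP-D3(BJ)/def2-SVP in the gas phase is 4.1 kcal/mol higher than counted from the separated molecules. Keep basis-set superposition in mind: with a double-zeta basis, partners that sit close use each other's basis functions, so the complex and the saddle point both come out a few kcal/mol too low relative to the separated molecules.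

What happens if the geometries stay and the method alone is swapped? The barrier in electronic energy above the separated molecules in the gas phase, always with the saddle point and the minima on both sides as optimised at B3LYP-D3(BJ)/def2-SVP, comes to 19.1 kcal/mol at B3LYP-D3(BJ)/def2-SVP, 17.6 kcal/mol at B3LYP-D3(BJ)/6-31G(d), 17.2 kcal/mol at PBE0-D3(BJ)/def2-SVP and 22.6 kcal/mol at ωB97M-V/def2-TZVP. Each swap can also be read as a shift. Set against B3LYP-D3(BJ)/def2-SVP, B3LYP-D3(BJ)/6-31G(d)//B3LYP-D3(BJ)/def2-SVP lowers the barrier, counted from the separated molecules, by 1.5 kcal/mol, both in electronic energy in the gas phase. In the same way, set against B3LYP-D3(BJ)/def2-SVP, PBE0-D3(BJ)/def2-SVP//B3LYP-D3(BJ)/def2-SVP lowers the barrier, counted from the separated molecules, by 1.9 kcal/mol, both in electronic energy in the gas phase.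

One question remains: does a continuum around the molecules move the saddle point? Going from the gas phase to a conductor-like polarizable continuum model of acetonitrile at B3LYP-D3(BJ)/def2-SVP, in electronic energy, moves the barrier, counted from the separated molecules, by 0.1 kcal/mol, which counts as about the same. Next, going from the gas phase to the SMD (solvation model based on density) continuum model of acetonitrile at B3LYP-D3(BJ)/def2-SVP, in electronic energy, moves the barrier, counted from the separated molecules, by 0.6 kcal/mol, which counts as about the same. Then, going from the gas phase to a conductor-like polarizable continuum model of toluene at B3LYP-D3(BJ)/def2-SVP, in electronic energy, moves the barrier, counted from the separated molecules, by 0.0 kcal/mol, which counts as about the same. Finally, going from the gas phase to the SMD (solvation model based on density) continuum model of toluene at B3LYP-D3(BJ)/def2-SVP, in electronic energy, moves the barrier, counted from the separated molecules, by 0.0 kcal/mol, which counts as about the same.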